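`O=[C:3]1[CH:7]=[C:2](c2ccncc2)[C@H:4]1F`

Read as drawn, the reactant is a four-membered ring built from C3, C7, C2 and C4, and each ring atom carries something different. The carbonyl oxygen sits on C3. C7 bears one hydrogen and is joined to C2 by the ring double bond. A pyridyl ring sits on C2, next to both C7 and C4. C4 is the one saturated ring carbon, and it bears fluorine and one hydrogen. The step as drawn is `O=[C:3]1[CH:7]=[C:2](c2ccncc2)[C@H:4]1F>>O=[C:3]=[CH:7]/[C:2](c1ccncc1)=[CH:4]/F`.

As drawn, from left to right, this step is an electrocyclic ring opening of a cyclobutenone to a vinylketene.

Across the arrow, C3-C4 breaks, C2-C4 rises to a double bond, C7-C2 drops to a single bond, and C3-C7 rises to a double bond. C3 thus ends up between the oxygen and C7, as the central carbon of the ketene, while the fluorine stays on C4 and the pyridyl ring stays on C2.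

From these structures the forecaster pictured the opening as one concerted motion, a twisting of C4 and an unfolding of the ring. It expected one saddle point, no intermediate and one stage along the path. The forecaster thought that the carbonyl at C3 would make the opening easier than in a plain cyclobutene. It expected the developing ketene to take up the electrons comfortably. The forecaster also expected the pyridyl group on C2 to conjugate with the new double bond and with the ketene. The fluorine on C4 was expected to matter most. The forecaster reasoned that the fluorine would rotate outward from the ketene and that its filled orbitals would avoid the breaking bond. It expected this outward path to carry a reduced barrier relative to a bare cyclobutenone. It also expected the fluorine to strengthen the breaking bond somewhat. The forecaster weighed these effects and fixed a value for the barrier. The forecaster expected the opening to be mildly uphill and the outward rotation to stabilise the saddle point, and it concluded that the transition state should be central.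

The path itself can now be followed from the reactant end. Energies are given in electronic energy at B3LYP-D3(BJ)/def2-SVP in the gas phase, unless something else is named, and a barrier is counted from the minimum at the reactant end of the path. Bond orders are Wiberg bond orders in the IAO basis.

The pair of atoms to look at along the way is C3 and C4, the ring bond that breaks. In the calculation, at 26% of the stretch of the path in which the bonds change the electronic energy at B3LYP-D3(BJ)/def2-SVP in the gas phase is 12.8 kcal/mol above the minimum at the reactant end of the path, with C3-C4 at 1.75 Å (bond order 0.77).

Where does the transition state lie? The transition state lies at 58% of the stretch of the path in which the bonds change. And how does the breaking bond stand against that position? C3-C4 is half changed at 54% of that stretch. On the place of the saddle point, the blind forecast that the transition state would be central holds: judged by how far the bond changes have come, the transition state is central.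

The same ring bond is the one to read again at the top of the profile. At the transition state, at 58% of the stretch of the path in which the bonds change the electronic energy at B3LYP-D3(BJ)/def2-SVP in the gas phase is 22.1 kcal/mol above the minimum at the reactant end of the path, with C3-C4 at 2.08 Å (bond order 0.41).

The point at 58% of that stretch is not the path's end: its energy stands 23.2 kcal/mol above the minimum at the product end of the path. The calculation places the step as a whole at a reaction energy of -1.1 kcal/mol in electronic energy between the minima at the two ends of the path at B3LYP-D3(BJ)/def2-SVP in the gas phase.

The blind forecast that the path would run in one stage holds: along the path the bonds change in one stage.

How high is the climb for this opening? The computed profile has a 22.1 kcal/mol barrier in electronic energy above the minimum at the reactant end of the path at B3LYP-D3(BJ)/def2-SVP in the gas phase. Beside it stands a 25.8 kcal/mol barrier in electronic energy above the minimum at the reactant end of the path at ωB97M-V/def2-TZVP//B3LYP-D3(BJ)/def2-SVP in the gas phase. The blind forecast of 26.0 kcal/mol for the barrier in electronic energy above the minimum at the reactant end of the path at B3LYP-D3(BJ)/def2-SVP in the gas phase was 3.9 kcal/mol too high.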